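`C[S@:2](=[O:9])[C:5]1(CC#N)CCCCC[CH2:3]1`

Note to self, drawing first. Ring carbon C5 carries two substituents beyond the ring, a methylsulfinyl group through S2 and a cyanomethyl group, and its ring neighbour C3 is a methylene that holds H3: `C[S@:2](=[O:9])[C:5]1(CC#N)CCCCC[CH2:3]1>>C[S:2][OH:9].N#CC[C:5]1=[CH:3]CCCCC1`. As drawn, from left to right, this step is a sulfoxide syn elimination. The left side is a single molecule, a sulfoxide built on a seven-membered carbon ring. C5 holds no hydrogen as drawn. S2 is drawn as a stereocentre, bonded to a methyl group, O9 and C5, and O9 has no other neighbour. On the right stand two molecules. The first, `C[S:2][OH:9]`, is methanesulfenic acid, with the methyl group on S2, S2 on O9 and the former H3 on O9. The other, `N#CC[C:5]1=[CH:3]CCCCC1`, is a cycloheptene with the cyanomethyl group on alkene carbon C5 and one hydrogen on alkene carbon C3. New on the product side is H3-O9: H3 passes from C3 to O9. Gone are H3-C3 and C5-S2. C3-C5 rises to a double bond. The sulfur-oxygen bond is drawn double on the left and single on the right. The two levels differ in how the energy is computed, not in the structures: the geometries are those of B3LYP-D3(BJ)/def2-SVP; all energies are electronic energies in the gas phase; reaction energies are differences between the separate, relaxed molecules of the two sides. The reaction energy of this step is -1.3 kcal/mol at B3LYP/def2-SVP, 9.4 kcal/mol at B3LYP-D3(BJ)/def2-SVP: the reaction energy shifts by +10.7 kcal/mol; so the reaction energy changes sign with the level. Over 121 counted steps of this class, the median shift is +8.4 kcal/mol and eight of ten fall between +6.2 kcal/mol and +11.4 kcal/mol; this step, one of those counted, lies inside that span. On a further step of the class, the estimate of the reaction energy at B3LYP-D3(BJ)/def2-SVP is the value at B3LYP/def2-SVP plus 8.4 kcal/mol, usually to within 3.0 kcal/mol, as far as that span reaches from the median; it is the shift's spread that the margin measures: how near either level comes to the true value is another matter. Worked on this step, -1.3 kcal/mol plus 8.4 kcal/mol makes 7.1 kcal/mol, against 9.4 kcal/mol at B3LYP-D3(BJ)/def2-SVP, a gap of 2.3 kcal/mol, inside the margin; the rule aside, 10.7 kcal/mol separates the value at B3LYP/def2-SVP from the value at B3LYP-D3(BJ)/def2-SVP.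

How often such an estimate holds was counted on some computed cases of the class; for further cases it may hold less often.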